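At the reacting atoms of `CS[C:8](=[S:2])[O:6][CH2:4][C@@H:5](C)F>>CS[C:8]([SH:2])=[O:6].C[C:5](F)=[CH2:4]`, C5 carries H5, a fluorine atom and a methyl group and is bonded to the methylene carbon C4; C4 is bonded to the ester oxygen O6, and C8, bonded to O6, bears the thione sulfur S2 and a methylsulfanyl group. As drawn, from left to right, this step is a Chugaev elimination. The reactant `CS[C:8](=[S:2])[O:6][CH2:4][C@@H:5](C)F` is a dithiocarbonate ester whose fluoropropyl group has a defined configuration at C5. On the product side stand two molecules: `CS[C:8](=[O:6])[SH:2]`, a methyl ester of dithiocarbonic acid with a thiol hydrogen on S2 and a carbonyl group at C8, and the fluoroalkene `[CH2:4]=[C:5](C)F`. H5 passes from C5 to S2: the H5-S2 bond is new, and the H5-C5 bond is gone. The C4-O6 bond breaks. C5-C4 rises to a double bond, O6-C8 rises to a double bond, and C8-S2 drops to a single bond. Reaction energies are differences between the separate, relaxed molecules of the two sides; all energies are electronic energies in the gas phase; one set of geometries, optimised at B3LYP-D3(BJ)/def2-SVP, serves both levels. At M06-2X/def2-TZVP this step's reaction energy is 10.6 kcal/mol; at ωB97M-V/def2-TZVP it is 8.9 kcal/mol: a shift of -1.7 kcal/mol. In this class, with 148 steps counted, the shift has a median of -0.8 kcal/mol, eight of ten from -1.5 kcal/mol to -0.3 kcal/mol; this step is among those counted and lies under that span. With a further step of this class in hand, the estimate of the reaction energy at ωB97M-V/def2-TZVP is the value at M06-2X/def2-TZVP less 0.8 kcal/mol; 0.7 kcal/mol is the margin, as far as that span reaches from the median; the margin is on the shift between the two levels alone, not on how accurate either level is. For this step the rule yields 10.6 kcal/mol less 0.8 kcal/mol, that is 9.8 kcal/mol, against 8.9 kcal/mol at ωB97M-V/def2-TZVP; the difference, 0.9 kcal/mol, is outside the margin.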